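In `C[C:7](C)=[NH:3].N/[CH:5]=[CH:4]\N>>C[C:7]1(C)[NH:3][CH:4](N)[CH:5]1N`, two methyl groups sit on C7 and an amino group sits on each of C4 and C5. The bonds that change in this step: a carbon-carbon bond forms, a carbon-nitrogen bond forms, a carbon-carbon double bond becomes a single bond and a carbon-nitrogen double bond becomes a single bond; the members of its class, steps that start from two molecules, drawn from a public data set and recomputed here, share this pattern. Membership goes by the changing bonds and by which of them share an atom, not by what else the molecules bear; the largest member has 10 non-hydrogen atoms. The molecule holding C7 is the imine of acetone: C7 bears no hydrogen, and its double bond runs to N3, which bears one hydrogen. The partner is an ethene in which C4 and C5 bear the same groups, one hydrogen and one amino group each, and the two amino groups stand cis across the C4-C5 double bond. C7-C5 forms between the imine carbon and one ethene carbon, and N3-C4 forms between the imine nitrogen and the other ethene carbon. C4-C5 drops to a single bond, and C7-N3 drops to a single bond. At the saddle point, C7, N3, C4 and C5 are the reacting atoms of a ring of four atoms. The product is a saturated ring of four atoms closed by the two new bonds. C7 now carries four carbon or nitrogen neighbours, N3 is an amine nitrogen between C7 and C4, C4 bears two nitrogens, N3 and its amino group, and C5 bears C7, its amino group and one hydrogen. On geometries from B3LYP-D3(BJ)/def2-SVP throughout: electronic energies in the gas phase, with barriers from the separated molecules. -0.9 kcal/mol: by so much this step's barrier moves from M06-2X/def2-TZVP, 53.2 kcal/mol, to ωB97M-V/def2-TZVP, 52.3 kcal/mol. Among the 85 steps of its class computed alike the median move is -1.0 kcal/mol; between -2.0 kcal/mol and -0.4 kcal/mol lie eight of ten: this step lies inside that span. The barrier at M06-2X/def2-TZVP with the class's median added came within 1.0 kcal/mol of the barrier at ωB97M-V/def2-TZVP in eight of ten or more of these steps: allow for as much on a next step of the class. With nothing added this step's barriers at M06-2X/def2-TZVP and at ωB97M-V/def2-TZVP lie 0.9 kcal/mol apart; once the median is added the distance is 0.1 kcal/mol (the sum: 52.2 kcal/mol): within the allowance. This step belongs to the 85 steps counted.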